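A student asks: when someone quotes the barrier for this amine oxide step, which number do they mean?

Start from what is drawn: `CCOC(=O)[C@H:9]([CH:5]=[CH2:6])[N+:1](C)(C)[O-:3]>>CCOC(=O)/[CH:9]=[CH:5]\[CH2:6][O:3][N:1](C)C`. C9 carries the ethyl ester group and one hydrogen, and it is bonded to N1 and to C5. N1 bears two methyl groups and O3, with a formal plus charge on N1 and a formal minus charge on O3. C5 and C6 make up the vinyl group, and C6 is its methylene end. Reading across the arrow, C6-O3 forms and C9-N1 breaks, while C5-C9 rises to a double bond and C6-C5 drops to a single bond. As drawn, from left to right, this step is a [2,3]-Meisenheimer rearrangement of an allylic amine oxide. In the transition state here, the ester carbonyl group is s-cis to the forming C5-C9 double bond.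

The forecaster judged the barrier to be typical for this kind of step, plus a small penalty for the s-cis arrangement. The forecaster reasoned that the product should lie below the reactant. It expected gains from the carbon-oxygen bond replacing the carbon-nitrogen bond, from the loss of the charge separation and from the conjugation of the new alkene with the ester. The cis geometry was expected to offset a little of that.

One saddle point can be quoted as several numbers, so let us take them patiently in turn. What follows is electronic energy at ωB97M-V/def2-TZVP on geometries from B3LYP-D3(BJ)/def2-SVP in the gas phase, with each barrier counted from the reactant at its lowest located minimum, wherever nothing else is named. The saddle point stands at a barrier of 15.0 kcal/mol in electronic energy above the reactant at its lowest located minimum at ωB97M-V/def2-TZVP//B3LYP-D3(BJ)/def2-SVP in the gas phase. The blind forecast of 25.0 kcal/mol for the barrier in electronic energy above the reactant at its lowest located minimum at ωB97M-V/def2-TZVP//B3LYP-D3(BJ)/def2-SVP in the gas phase turned out 10.0 kcal/mol too high.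

Now change the kind of energy. With zero-point energy included, the same saddle point sits at a barrier of 14.2 kcal/mol in electronic energy with zero-point energy above the reactant at its lowest located minimum at ωB97M-V/def2-TZVP//B3LYP-D3(BJ)/def2-SVP in the gas phase. Enthalpy puts it at a barrier of 13.9 kcal/mol in enthalpy above the reactant at its lowest located minimum at ωB97M-V/def2-TZVP//B3LYP-D3(BJ)/def2-SVP in the gas phase. The free energy of activation is the free-energy difference between the saddle point and the reactant, the quantity that enters the rate of the step. Here the calculation has a barrier of 14.8 kcal/mol in free energy (harmonic, 1 atm) above the reactant at its lowest located minimum at ωB97M-V/def2-TZVP//B3LYP-D3(BJ)/def2-SVP in the gas phase. Handling the low modes differently and changing the standard state gives a barrier of 14.6 kcal/mol in free energy (low modes after Grimme, 1 M) above the reactant at its lowest located minimum at ωB97M-V/def2-TZVP//B3LYP-D3(BJ)/def2-SVP in the gas phase.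

Next, hold the geometries fixed and change only the method. Keeping the structures of the saddle point and of the minima on both sides as B3LYP-D3(BJ)/def2-SVP gave them, the barrier in electronic energy above the reactant at its lowest located minimum in the gas phase is 6.7 kcal/mol at B3LYP-D3(BJ)/def2-SVP, 14.6 kcal/mol at M06-2X/6-311+G(d,p), 13.3 kcal/mol at ωB97X-D/6-311+G(d,p) and 15.0 kcal/mol at ωB97M-V/def2-TZVP.

Last comes the surrounding medium. The barrier, counted from the reactant at its lowest located minimum, rises by 2.1 kcal/mol on the way from the gas phase into a conductor-like polarizable continuum model of acetonitrile, at B3LYP-D3(BJ)/def2-SVP, in electronic energy. For the second solvent, the barrier, counted from the reactant at its lowest located minimum, rises by 1.3 kcal/mol on the way from the gas phase into a conductor-like polarizable continuum model of toluene, at B3LYP-D3(BJ)/def2-SVP, in electronic energy.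

So where does the step lead? The path ends with a reaction energy of -20.9 kcal/mol in electronic energy between the minima at the two ends of the path at ωB97M-V/def2-TZVP//B3LYP-D3(BJ)/def2-SVP in the gas phase. The step also shows a reaction energy of -15.4 kcal/mol in electronic energy between the reactant and the product, each at its lowest located minimum at ωB97M-V/def2-TZVP//B3LYP-D3(BJ)/def2-SVP in the gas phase. The blind forecast of -21.0 kcal/mol for the reaction energy in electronic energy between the reactant and the product, each at its lowest located minimum at ωB97M-V/def2-TZVP//B3LYP-D3(BJ)/def2-SVP in the gas phase turned out 5.6 kcal/mol too low.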